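`C[N:5]1C[CH:1]1[O:9][C:8](N)=O`

Let us start by drawing the ring in which the bonds change: N5, C1, O9 and C8, four atoms closed into a ring at the saddle point. The starting molecule is `C[N:5]1C[CH:1]1[O:9][C:8](N)=O`. In it N5 carries a methyl group and belongs to a three-membered ring, C1 is a carbon of that ring, and O9 links C1 to the carbamoyl carbon C8. The product is `C[N:5](C[CH:1]=[O:9])[C:8](N)=O`. Reading one drawing against the other, we see what has to happen. N5-C8 forms. C8-O9 breaks. N5-C1 breaks, and with that the small ring is open. C1-O9 rises to a double bond, which leaves an aldehyde at C1, while the carbamoyl group now hangs on nitrogen.

So the carbamoyl group moves from O9 to N5, and all of it happens in the same step. What we want to know now is this: how high is the saddle point above the starting molecule, and how does that number depend on the level at which we ask for it? And where does the product lie?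

We need a convention before any number goes on the board: energies are given in electronic energy at B3LYP-D3(BJ)/def2-SVP in the gas phase, unless something else is named, and a barrier is counted from the minimum at the reactant end of the path. The saddle point and the minima on both sides of it were optimised there, and every other level is a single point on those structures.

On its own geometries the calculation gives a barrier of 43.1 kcal/mol in electronic energy above the minimum at the reactant end of the path at B3LYP-D3(BJ)/def2-SVP in the gas phase. For the product side we write a reaction energy in electronic energy between the minima at the two ends of the path at B3LYP-D3(BJ)/def2-SVP in the gas phase that comes to -20.3 kcal/mol.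

Now we leave out the dispersion term and keep the basis set. We find a barrier of 45.2 kcal/mol in electronic energy above the minimum at the reactant end of the path at B3LYP/def2-SVP//B3LYP-D3(BJ)/def2-SVP in the gas phase. As for the shift, going from B3LYP-D3(BJ)/def2-SVP to B3LYP/def2-SVP//B3LYP-D3(BJ)/def2-SVP, in electronic energy in the gas phase, raises the barrier, counted from the minimum at the reactant end of the path, by 2.1 kcal/mol.

Two levels remain on our board. We obtain a barrier of 46.2 kcal/mol in electronic energy above the minimum at the reactant end of the path at M06-2X/def2-TZVP//B3LYP-D3(BJ)/def2-SVP in the gas phase. Against our home value, going from B3LYP-D3(BJ)/def2-SVP to M06-2X/def2-TZVP//B3LYP-D3(BJ)/def2-SVP, in electronic energy in the gas phase, raises the barrier, counted from the minimum at the reactant end of the path, by 3.2 kcal/mol. The product side here comes with a reaction energy in electronic energy between the minima at the two ends of the path at M06-2X/def2-TZVP//B3LYP-D3(BJ)/def2-SVP in the gas phase that comes to -13.4 kcal/mol.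

The remaining entry on our board is a barrier of 44.1 kcal/mol in electronic energy above the minimum at the reactant end of the path at ωB97M-V/def2-TZVP//B3LYP-D3(BJ)/def2-SVP in the gas phase. For this one, going from B3LYP-D3(BJ)/def2-SVP to ωB97M-V/def2-TZVP//B3LYP-D3(BJ)/def2-SVP, in electronic energy in the gas phase, raises the barrier, counted from the minimum at the reactant end of the path, by 1.1 kcal/mol.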